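What stands on the reacting atoms? Start with the ring of `CC(C)(C)[C@H:7]1[CH:8]=[CH:1][CH2:9][C:6](=O)[O:3]1`, a lactone with six ring atoms. C7 carries the tert-butyl group and one hydrogen, and it is bonded to the ring oxygen O3 and to C8. C8 and C1 are the two carbons of the ring double bond. C1 is bonded to the methylene carbon C9, and C9 is bonded to C6, the carbonyl carbon of the ester group. The tert-butyl group is the one substituent on the ring.

Which bonds change? C9-C6 breaks and C7-O3 breaks. O3-C6 rises to a double bond, and C6 and its two oxygens leave as carbon dioxide, `O=C=O`. C7-C8 rises to a double bond, C9-C1 rises to a double bond, and C1-C8 drops to a single bond. The four carbons C7, C8, C1 and C9 end as a diene with the tert-butyl group at C7.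

Where do the paths part? The bonds that change are the same on both. The two reactants, `CC(C)(C)[C@H:7]1[CH:8]=[CH:1][CH2:9][C:6](=O)[O:3]1` and `CC(C)(C)[C@@H:7]1[CH:8]=[CH:1][CH2:9][C:6](=O)[O:3]1`, are mirror images with opposite configuration at C7, but the hand drawn is arbitrary, and either enantiomer can take either path. The E-alkene path gives `[CH2:9]=[CH:1]/[CH:8]=[CH:7]/C(C)(C)C`, and the Z-alkene path gives `[CH2:9]=[CH:1]/[CH:8]=[CH:7]\C(C)(C)C`. The two dienes differ in the geometry of the new C7-C8 double bond.

What should the tert-butyl group do to this choice? The forecaster pictured a boat-like ring with C7 flattening. A tert-butyl group pointing away from the ring should deliver the E double bond. One pointing over the ring toward C9 and the departing carbonyl should deliver the Z double bond. The forecaster reasoned that this second arrangement would be severely penalized. The forecaster thought that the E-alkene path would suffer none of this. The forecaster expected that the E-alkene path would have the lower barrier. The forecaster judged that a tert-butyl group would be about as demanding as a substituent gets, and it guessed a value for the gap between the two barriers.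

What follows is electronic energy at ωB97M-V/def2-TZVP on geometries from B3LYP-D3(BJ)/def2-SVP in the gas phase wherever nothing else is named, with each barrier counted from the reactant at its lowest located minimum. The order of the two barriers: the blind forecast that the E-alkene path would have the lower barrier holds: the barrier in electronic energy above the reactant at its lowest located minimum at ωB97M-V/def2-TZVP//B3LYP-D3(BJ)/def2-SVP in the gas phase on the Z-alkene path, 55.4 kcal/mol, is higher than that on the E-alkene path, 42.7 kcal/mol. The blind forecast of 7.0 kcal/mol for the gap by which the E-alkene path would lie below the other, both barriers taken in electronic energy above the reactant at its lowest located minimum at ωB97M-V/def2-TZVP//B3LYP-D3(BJ)/def2-SVP in the gas phase, came out 5.7 kcal/mol too small.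

What does this say about the pair? The E-alkene path is favoured over the Z-alkene path, of the paths computed, and the barrier in electronic energy above the reactant at its lowest located minimum at ωB97M-V/def2-TZVP//B3LYP-D3(BJ)/def2-SVP in the gas phase of the Z-alkene path lies 12.7 kcal/mol above that of the E-alkene path.

Where do the products lie? Each path ends in a diene and carbon dioxide, and the two dienes are the one difference between the product sides. The reaction energy in electronic energy between the separate, relaxed molecules of the two sides at ωB97M-V/def2-TZVP//B3LYP-D3(BJ)/def2-SVP in the gas phase on the E-alkene path, 3.8 kcal/mol, is lower than that on the Z-alkene path, 8.1 kcal/mol.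

Next come the transition states themselves. By bond order is meant the Wiberg bond order in the IAO basis, at B3LYP-D3(BJ)/def2-SVP. The transition state is central in both paths.

How do the two breaking bonds compare within each transition state? At the E-alkene transition state, C9-C6 is less advanced than C7-O3, and at the Z-alkene transition state, C9-C6 is less advanced than C7-O3.

Do the two paths differ in how far these bonds have come? Set side by side, the two paths are about the same in the mean share of their change in bond order that the two breaking bonds have made, the share of its change in bond order that C9-C6 has made, the share of its change in bond order that C7-O3 has made and the synchronicity, all at the transition state.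

The same two transition states also carry a second pair of barriers: the barrier in electronic energy above the reactant at its lowest located minimum at B3LYP-D3(BJ)/def2-SVP in the gas phase on the E-alkene path, 36.7 kcal/mol, is lower than that on the Z-alkene path, 48.3 kcal/mol.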